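Start with what you can read off the drawing, `C/[N:2]=[CH:5]/[O:7][C:4](N)=O>>C[N:2]([C:4](N)=O)[CH:5]=[O:7]`: a methyl group sits on N2, C5 carries one hydrogen, and C4 carries an amino group and a doubly bonded oxygen. This step is classed by the bonds that change in it: a carbon-nitrogen bond forms, a carbon-oxygen bond breaks, a carbon-oxygen single bond becomes a double bond and a carbon-nitrogen double bond becomes a single bond; the other members are steps that start from one molecule, taken from two public data sets and computed anew, that share this pattern. The sorting looks at the changing bonds and at which of them share an atom, at nothing beyond in the molecule; the members hold up to 9 non-hydrogen atoms. What is the reactant, then? You have one open-chain molecule: N2 is double-bonded to C5, and C5 is tied through O7 to C4, the carbon of a carbamoyl group. A single oxygen thus stands between an imine carbon and a carbonyl carbon. Which bonds change between these atoms? C4-N2 forms, C4-O7 breaks, C5-O7 rises to a double bond, and C5-N2 drops to a single bond. Where do you find the reacting atoms at the saddle point? N2, C5, O7 and C4 form a ring of four atoms there. And what is new in the product, `C[N:2]([CH:5]=[O:7])[C:4](N)=O`? N2 now bears the carbamoyl group through its new bond to C4, and C5 is a formyl carbon with O7 as its carbonyl oxygen. You are looking at a urea with a formyl group on one nitrogen. Barriers from the minimum at the reactant end of the path, in electronic energy, in the gas phase, on geometries optimised at B3LYP-D3(BJ)/def2-SVP. 31.3 kcal/mol at M06-2X/def2-TZVP, 28.5 kcal/mol at ωB97M-V/def2-TZVP: this step's barrier moves by -2.8 kcal/mol between the two. For that change the class's median is -2.9 kcal/mol over 50 steps computed alike; eight of ten lie between -4.6 kcal/mol and -2.2 kcal/mol; this step lies inside that span. Take the barrier at M06-2X/def2-TZVP of a next step computed alike and add the median of its class; the barrier at ωB97M-V/def2-TZVP should lie within 1.7 kcal/mol of that: of the steps counted, eight of ten or more bear that out. On this step itself the barrier at M06-2X/def2-TZVP lies 2.8 kcal/mol from the one at ωB97M-V/def2-TZVP; the median added brings it to 28.4 kcal/mol, 0.1 kcal/mol away: within the allowance. The 50 steps counted include this step.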